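What happens, bond by bond, when these two molecules react, and how high is the way across?

Good question, and we can take it slowly, beginning with the drawing: `CCC(=O)[N-:4][N+:2](C)=[CH2:5].C[Se][CH:9]=[CH2:8]>>CCC(=O)[N:4]1[N:2](C)[CH2:5][CH2:8][C@@H:9]1[Se]C`.

Start with the left-hand molecule. N4 carries a negative formal charge and bears the propanoyl group. Its neighbour N2 carries a positive formal charge and a methyl group, and it has a double bond to C5, a methylene end. In the other molecule, C9 bears the methylseleno group, with the selenium joined to C9 on one side and to a methyl group on the other, and C9 has a double bond to C8, a second methylene end.

Now compare the two sides of the arrow. C5-C8 forms and N4-C9 forms. C5-N2 drops to a single bond, and C8-C9 drops to a single bond. The product as drawn holds a five-membered ring, and both formal charges are gone from it. N2 keeps its methyl group, N4 keeps the propanoyl group, and C9 keeps the methylseleno group.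

The step drawn here, read from left to right, is a 1,3-dipolar cycloaddition of an azomethine imine to an alkene. The calculation follows the endo transition state.

Two questions stay open: where the transition state lies on the way, and whether the two new bonds change together or one after the other.

Before we follow the path, one word on the numbers. Unless something else is named, an energy here is an electronic energy at B3LYP-D3(BJ)/def2-SVP in the gas phase and a barrier is counted from the complex of the two partners. For the bonds, charges are IAO charges and bond orders are Wiberg bond orders in the IAO basis.

Watch the distances C5-C8 and N4-C9: the point at 25% of the stretch of the path in which the bonds change has an electronic energy at B3LYP-D3(BJ)/def2-SVP in the gas phase of 7.8 kcal/mol above the complex of the two partners, with 2.31 Å for C5-C8 (bond order 0.24), 2.50 Å for N4-C9 (0.14).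

Where does the transition state lie? The transition state is reached at 38% of the stretch of the path in which the bonds change. How far have the two forming bonds come there? The two forming bonds have made 33% of their change in bond order at the transition state, on average: by that measure (under 40% early, over 60% late) it is early; where it lies on the way, in per cent of the stretch, is another measure. Which of C5-C8 and N4-C9 has come further? At the transition state, C5-C8 is further along than N4-C9.

How high does the transition state stand? The calculation arrives at a barrier of 9.3 kcal/mol above the complex of the two partners, in electronic energy at B3LYP-D3(BJ)/def2-SVP in the gas phase. Beside it stands a barrier of 12.5 kcal/mol above the complex of the two partners, in electronic energy at ωB97M-V/def2-TZVP//B3LYP-D3(BJ)/def2-SVP in the gas phase.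

Return to C5-C8 and N4-C9: the point at 99% of the stretch of the path in which the bonds change has an electronic energy at B3LYP-D3(BJ)/def2-SVP in the gas phase of 24.1 kcal/mol below the complex of the two partners, with 1.55 Å for C5-C8 (bond order 0.98), 1.56 Å for N4-C9 (0.91). The point at 99% of that stretch is not the path's end: its energy stands 12.2 kcal/mol above the minimum at the product end of the path. The step has a -36.3 kcal/mol reaction energy between the minima at the two ends of the path, in electronic energy at B3LYP-D3(BJ)/def2-SVP in the gas phase.

Do the two new bonds change together or one after the other? Along the path N4-C9 lags behind C5-C8. C5-C8 is half changed at 42% of the stretch of the path in which the bonds change, and N4-C9 is half changed at 63% of that stretch. The path has a single stage.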